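I start with the drawing: `CC[C:7]#[N+:9][O-:4].C[C:6]#[C:2]C=O>>CC[c:7]1[n:9][o:4][c:6](C)[c:2]1C=O`. An ethyl group sits on C7, and C7 is triply bonded to N9. N9 carries the positive formal charge and O4 the negative one. On the other partner, a methyl group sits on C6 and a formyl group sits on C2, with C6 and C2 joined by a triple bond. As drawn, from left to right, this step is a 1,3-dipolar cycloaddition of a nitrile oxide to an alkyne.

Two bonds form: C7-C2 and O4-C6. I read the product next. C7, N9, O4, C6 and C2 make up a five-membered ring, and the ethyl, methyl and formyl groups stay on their carbons. At the saddle point the reacting atoms form a ring of five atoms.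

I pin down the geometries now. The saddle point and the minima on both sides were optimised at B3LYP-D3(BJ)/def2-SVP, and every other level here is a single point on those geometries. Two questions are open. How high is the barrier at each level? How far does each number stand from the one at the geometry's own level?

I need the convention before any energy. The setting, unless another is named: electronic energy, B3LYP-D3(BJ)/def2-SVP, the gas phase, with a barrier measured from the separated molecules.

I take the geometry's own level first, and the calculation gives a 6.5 kcal/mol barrier above the separated molecules, in electronic energy at B3LYP-D3(BJ)/def2-SVP in the gas phase. The first single point brings a 9.5 kcal/mol barrier above the separated molecules, in electronic energy at M06-2X/6-31G(d)//B3LYP-D3(BJ)/def2-SVP in the gas phase. I switch to the next name and find a 10.5 kcal/mol barrier above the separated molecules, in electronic energy at ωB97X-D/def2-SVP//B3LYP-D3(BJ)/def2-SVP in the gas phase. The next single point changes only the basis set, and there I read a 14.0 kcal/mol barrier above the separated molecules, in electronic energy at ωB97X-D/def2-TZVP//B3LYP-D3(BJ)/def2-SVP in the gas phase. The last one brings an 11.1 kcal/mol barrier above the separated molecules, in electronic energy at ωB97M-V/def2-TZVP//B3LYP-D3(BJ)/def2-SVP in the gas phase.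

Now the two ends of the step. What separates the reactants from the product? I begin again at the geometry's own level, with a reaction energy of -86.4 kcal/mol between the separate, relaxed molecules of the two sides, in electronic energy at B3LYP-D3(BJ)/def2-SVP in the gas phase. The first single point has a reaction energy of -92.9 kcal/mol between the separate, relaxed molecules of the two sides, in electronic energy at M06-2X/6-31G(d)//B3LYP-D3(BJ)/def2-SVP in the gas phase. The next entry is a reaction energy of -91.9 kcal/mol between the separate, relaxed molecules of the two sides, in electronic energy at ωB97X-D/def2-SVP//B3LYP-D3(BJ)/def2-SVP in the gas phase. Its change of basis set brings a reaction energy of -86.1 kcal/mol between the separate, relaxed molecules of the two sides, in electronic energy at ωB97X-D/def2-TZVP//B3LYP-D3(BJ)/def2-SVP in the gas phase. I close this round with a reaction energy of -89.4 kcal/mol between the separate, relaxed molecules of the two sides, in electronic energy at ωB97M-V/def2-TZVP//B3LYP-D3(BJ)/def2-SVP in the gas phase.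

Back to the barrier. I set each single point against the geometry's own level, keeping the same order. Going from B3LYP-D3(BJ)/def2-SVP to M06-2X/6-31G(d)//B3LYP-D3(BJ)/def2-SVP, in electronic energy in the gas phase, raises the barrier, counted from the separated molecules, by 3.0 kcal/mol. Next, going from B3LYP-D3(BJ)/def2-SVP to ωB97X-D/def2-SVP//B3LYP-D3(BJ)/def2-SVP, in electronic energy in the gas phase, raises the barrier, counted from the separated molecules, by 4.0 kcal/mol. Then, with the change of basis set, going from B3LYP-D3(BJ)/def2-SVP to ωB97X-D/def2-TZVP//B3LYP-D3(BJ)/def2-SVP, in electronic energy in the gas phase, raises the barrier, counted from the separated molecules, by 7.5 kcal/mol. Finally, going from B3LYP-D3(BJ)/def2-SVP to ωB97M-V/def2-TZVP//B3LYP-D3(BJ)/def2-SVP, in electronic energy in the gas phase, raises the barrier, counted from the separated molecules, by 4.6 kcal/mol.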